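Start with the methoxy group on this chain of six carbons, and with what stands beside it as drawn: `CO[C:7](/[CH:3]=[CH:2]\[CH:9]=[CH2:5])=[CH2:4]>>CO[C:7]1=[CH:3][CH:2]=[CH:9][CH2:5][CH2:4]1`. The step drawn here, read from left to right, is a 6 pi electrocyclic ring closure.

What sits on each carbon of the chain? C7 carries the methoxy group through its oxygen and bears no hydrogen. C3, C2 and C9 bear one hydrogen each. C4 and C5 stand at the two ends of the chain, and each is a methylene end. The methoxy group is the one substituent, and its carbon, C7, stands next to the end C4.

How are the six carbons joined? The chain runs C4, C7, C3, C2, C9, C5. You read three double bonds, C7-C4, C2-C3 and C5-C9, and two single bonds between them, C3-C7 and C9-C2. The reactant is a triene, and its middle double bond, C2-C3, is drawn with C7 and C9 on the same side.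

Which bonds change? C5-C4 is the one new bond: it forms between the two methylene ends. C7-C4, C5-C9 and C2-C3 all drop to single bonds. C3-C7 and C9-C2 both rise to double bonds. Does any bond break outright? None does, and every atom of the chain keeps its neighbours.

What is new in the product, `CO[C:7]1=[CH:3][CH:2]=[CH:9][CH2:5][CH2:4]1`? It holds a six-membered ring of carbons, with the methoxy group on C7 and the two methylene carbons C4 and C5 now neighbours.

The geometries come from B3LYP-D3(BJ)/def2-SVP; the barriers, electronic energies in the gas phase, count from the reactant at its lowest located minimum. At B3LYP-D3(BJ)/def2-SVP this step's barrier is 29.8 kcal/mol, at ωB97M-V/def2-TZVP 32.2 kcal/mol: a move by +2.4 kcal/mol. Among the 171 steps of its class computed alike the median move is +1.8 kcal/mol; between +1.0 kcal/mol and +3.1 kcal/mol lie eight of ten: this step lies inside that span. A next step of this class computed alike: its barrier at B3LYP-D3(BJ)/def2-SVP plus the class's median, give or take 1.3 kcal/mol, is what to expect at ωB97M-V/def2-TZVP: it held in eight of ten or more of these steps. For this step the sum is 31.6 kcal/mol and the barrier at ωB97M-V/def2-TZVP 32.2 kcal/mol: 0.6 kcal/mol apart, within the allowance.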